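I start with the drawing: `C[C:9]([O:4][C@H:7](c1cccc(F)c1)[CH:5]=[CH2:6])=[CH2:3]>>C[C:9](=[O:4])[CH2:3][CH2:6]/[CH:5]=[CH:7]/c1cccc(F)c1`. C7 is the busy carbon. It carries O4, the vinyl carbon C5 and an aryl ring with fluorine meta to C7. O4 leads on to C9, and C9 carries a methyl group and the methylene end C3. I see two carbon-carbon double bonds, C3=C9 and C5=C6, with the chain C9, O4, C7, C5 between them. The terminal carbons C3 and C6 are the ends of that chain.

Now the product side. C3-C6 forms. O4-C7 breaks. C9-O4 rises to a double bond, and C3-C9 drops to a single bond. C7-C5 rises to a double bond, and C5-C6 drops to a single bond. The methyl group stays on C9, now a ketone carbon, and the aryl ring stays on C7, now an alkene carbon.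

As drawn, from left to right, this step is a Claisen-type [3,3]-sigmatropic rearrangement of an allyl vinyl or allyl aryl ether, sulfide or amine.

I settle the geometry next. The saddle point and the minima on both sides were optimised at B3LYP-D3(BJ)/def2-SVP, and each other level is a single point on those geometries. At that saddle point the six reacting atoms form a ring, and the ring is a boat.

Two questions are open. What does each other level do to the barrier? How high is the barrier at each level?

Here the level is B3LYP-D3(BJ)/def2-SVP in the gas phase, energies are told in electronic energy and a barrier is measured from the reactant at its lowest located minimum, save where something else is named.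

I change the basis set and keep the functional. Set against B3LYP-D3(BJ)/def2-SVP, B3LYP-D3(BJ)/6-31G(d)//B3LYP-D3(BJ)/def2-SVP lowers the barrier, counted from the reactant at its lowest located minimum, by 1.4 kcal/mol; both barriers are in electronic energy in the gas phase.

Now I keep the basis set and change the functional. Set against B3LYP-D3(BJ)/def2-SVP, PBE0-D3(BJ)/def2-SVP//B3LYP-D3(BJ)/def2-SVP raises the barrier, counted from the reactant at its lowest located minimum, by 4.1 kcal/mol; both barriers are in electronic energy in the gas phase.

I try one further functional on that basis set. Set against B3LYP-D3(BJ)/def2-SVP, ωB97X-D/def2-SVP//B3LYP-D3(BJ)/def2-SVP raises the barrier, counted from the reactant at its lowest located minimum, by 8.7 kcal/mol; both barriers are in electronic energy in the gas phase.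

That settles the shifts. Now the barriers, with the geometry's own level at the head and the others in the same order. On the geometries optimised at B3LYP-D3(BJ)/def2-SVP, the saddle point's and those of the minima on both sides, the barrier in electronic energy above the reactant at its lowest located minimum in the gas phase comes to 26.5 kcal/mol at B3LYP-D3(BJ)/def2-SVP, 25.1 kcal/mol at B3LYP-D3(BJ)/6-31G(d), 30.6 kcal/mol at PBE0-D3(BJ)/def2-SVP and 35.2 kcal/mol at ωB97X-D/def2-SVP.

One question remains: where does the product lie against the reactant? I keep the same order of levels. I begin with a reaction energy of -23.3 kcal/mol in electronic energy between the reactant and the product, each at its lowest located minimum at B3LYP-D3(BJ)/def2-SVP in the gas phase. Beside it I write a reaction energy of -24.2 kcal/mol in electronic energy between the reactant and the product, each at its lowest located minimum at B3LYP-D3(BJ)/6-31G(d)//B3LYP-D3(BJ)/def2-SVP in the gas phase. Then comes a reaction energy of -24.5 kcal/mol in electronic energy between the reactant and the product, each at its lowest located minimum at PBE0-D3(BJ)/def2-SVP//B3LYP-D3(BJ)/def2-SVP in the gas phase. I close with a reaction energy of -23.9 kcal/mol in electronic energy between the reactant and the product, each at its lowest located minimum at ωB97X-D/def2-SVP//B3LYP-D3(BJ)/def2-SVP in the gas phase.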